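On seeing `CCOC(=O)[C:7]1=[CH:8][C@H:5](C)[N:9]=[N:4][CH2:3]1>>CCOC(=O)[C:7](/[CH:8]=[CH:5]/C)=[CH2:3].[N:9]#[N:4]`, the forecaster thought that the six-membered ring would fall apart in one motion. As drawn, from left to right, this step is a retro-Diels-Alder loss of dinitrogen from a 3,6-dihydropyridazine to a diene. The ring of the drawn reactant runs through C7, C8, C5, N9, N4 and C3, and C3 is joined back to C7. C7 carries the ester group and is double-bonded to C8. C5 carries a methyl group and a hydrogen, C3 is a methylene, and N4 and N9 are joined by a double bond. Two bonds break, C3-N4 and C5-N9. C5-C8 rises to a double bond, C7-C3 rises to a double bond, and C8-C7 drops to a single bond. N4 and N9 leave as `N#N`, and the carbon chain remains as `[CH2:3]=[C:7](/[CH:8]=[CH:5]/C)C(=O)OCC`, with the ester group still on C7 and the methyl group still on C5.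

The forecaster reasoned that C3-N4 and C5-N9 would break in the same motion. The forecaster pictured C3, C7, C8 and C5 reorganizing into a conjugated diene while the nitrogen-nitrogen bond tightened. The forecaster thought that dinitrogen would leave as an exceptionally stable small molecule, and it reasoned that the step should be strongly downhill. From that the forecaster concluded that the transition state should come early, and it expected both breaking bonds to be stretched only moderately. The forecaster expected the two breaking bonds to be unequal. C5 should become an alkene terminus able to spread partial charge or radical character onto its methyl group, and that should make C5-N9 the longer bond. The new double bond from C3 to C7 would be conjugated with the ester group, but the forecaster thought that the ester would act on C3 only through C7. C3-N4 was therefore expected to lag and to be the shorter bond. For the barrier, the forecaster pictured a ring that should release its dinitrogen under mild heating.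

The energies come next. Barriers are counted from the reactant at its lowest located minimum; unless something else is named they are given in free energy (low modes after Grimme, 1 atm), in the gas phase, at ωB97M-V/def2-TZVP//B3LYP-D3(BJ)/def2-SVP. The calculation gives a 9.5 kcal/mol barrier in free energy (low modes after Grimme, 1 atm) above the reactant at its lowest located minimum at ωB97M-V/def2-TZVP//B3LYP-D3(BJ)/def2-SVP in the gas phase. The blind forecast of 27.0 kcal/mol for the barrier in free energy (low modes after Grimme, 1 atm) above the reactant at its lowest located minimum at ωB97M-V/def2-TZVP//B3LYP-D3(BJ)/def2-SVP in the gas phase was 17.5 kcal/mol too high. For the whole step, the computed balance is a reaction energy in free energy (low modes after Grimme, 1 atm) between the separate, relaxed molecules of the two sides at ωB97M-V/def2-TZVP//B3LYP-D3(BJ)/def2-SVP in the gas phase that comes to -48.3 kcal/mol.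

The geometry of the path can now be followed. The path runs in one stage. At the methyl-bearing end, the stretch runs from C5-N9 at 1.53 Å at the reactant end of the path to C5-N9 at 1.92 Å at the transition state. The forecast of 2.15 Å for C5-N9 was 0.23 Å too long. The methylene end goes from C3-N4 at 1.51 Å at the reactant end of the path to C3-N4 at 1.72 Å at the transition state. The forecast of 2.05 Å for C3-N4 was 0.33 Å too long.

Electronic measures complete the account of the same structure. Charges are IAO charges and bond orders are Wiberg bond orders in the IAO basis, at B3LYP-D3(BJ)/def2-SVP. The breaking bonds appear as C5-N9 with a bond order of 0.52 at the transition state and C3-N4 with a bond order of 0.67. In the carbon frame, the calculation has C5-C8 with a bond order of 1.30, C7-C3 with a bond order of 1.20 and C8-C7 with a bond order of 1.50. The departing nitrogen pair shows N4-N9 with a bond order of 2.34. One nitrogen runs from a charge of -0.09 e on N4 at the reactant end of the path to a charge of -0.04 e on N4 at the transition state. The other runs from a charge of -0.10 e on N9 at the reactant end of the path to a charge of -0.07 e on N9 at the transition state.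

How far have the two breaking bonds come? C5-N9 stands at 43% of its change in bond order, and C3-N4 stands at 30% of its change in bond order. The two breaking bonds have made 37% of their change in bond order on average. The blind forecast that the transition state would be early holds: this is an early transition state.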